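Let us start at the reactant end of the path, where every bond is still as drawn. You have two partners. One is the anion `C[S-:6]`, a sulfur atom with a methyl group and a formal negative charge; that sulfur is S6. The other is `COC(=O)[CH2:1][Cl:7]`, a methyl ester whose carbonyl carbon is joined to a methylene carbon, C1, and C1 carries the chlorine Cl7.

What has to happen to reach `COC(=O)[CH2:1][S:6]C` and `[Cl-:7]`? Read it off the drawings. S6-C1 forms. C1-Cl7 breaks. The ester group, the two methyl groups and the two hydrogens on C1 are drawn alike on both sides. The formal negative charge starts on S6 and ends on Cl7.

That leaves you with questions that a drawing does not answer. How high is the barrier? Where on the path does the transition state lie? Do the two bonds change in one go, or does the path pause in between?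

Two conventions come in now. For the energies, the level is B3LYP-D3(BJ)/ma-def2-SVP (with p functions on hydrogen) in a conductor-like polarizable continuum model of acetonitrile and the energies are given in electronic energy, unless something else is named; a barrier is counted from the complex of the two partners; the geometries were optimised in that medium too. For the bonds, by bond order is meant the Wiberg bond order in the IAO basis, by charge the IAO charge.

Now walk along the path with me. Where do S6, C1 and Cl7 stand at the very start of the stretch that matters? There, 2% into the stretch of the path in which the bonds change, the electronic energy at B3LYP-D3(BJ)/ma-def2-SVP (with p functions on hydrogen) in a conductor-like polarizable continuum model of acetonitrile stands at 0.6 kcal/mol above the complex of the two partners; S6-C1 is 2.98 Å long (bond order 0.08), C1-Cl7 is 1.88 Å long (0.86).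

Keep your eye on the same three atoms and ask where the top of the energy profile comes. According to the calculation, the transition state lies at 29% of the stretch of the path in which the bonds change. What do the two bonds look like at that place? Here it is: 29% into the stretch of the path in which the bonds change, the electronic energy at B3LYP-D3(BJ)/ma-def2-SVP (with p functions on hydrogen) in a conductor-like polarizable continuum model of acetonitrile stands at 2.2 kcal/mol above the complex of the two partners; S6-C1 is 2.71 Å long (bond order 0.26), C1-Cl7 is 2.11 Å long (0.61). How is that position to be judged? Judged by how far the bond changes have come, the transition state is early.

So how high is the climb? The path's own answer is a barrier in electronic energy above the complex of the two partners at B3LYP-D3(BJ)/ma-def2-SVP (with p functions on hydrogen) in a conductor-like polarizable continuum model of acetonitrile that comes to 2.2 kcal/mol. On the same geometries, a second functional yields a barrier in electronic energy above the complex of the two partners at ωB97M-V/def2-TZVP//B3LYP-D3(BJ)/ma-def2-SVP (with p functions on hydrogen) in a conductor-like polarizable continuum model of acetonitrile that comes to 7.8 kcal/mol. Note both figures side by side in your mind; they describe the same saddle point.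

Next, the question of the shape. Is there a resting place between the two bond changes? The computed path says that along the path the bonds change in one stage. You can also ask where each bond reaches its midpoint. For the new bond, S6-C1 is half changed at 50% of the stretch of the path in which the bonds change. For the old one, C1-Cl7 is half changed at 41% of that stretch.

One more stop, beyond the top, on the product side. Look once again at the sulfur-carbon distance, at the carbon-chlorine distance, and at the energy: 76% into the stretch of the path in which the bonds change, the electronic energy at B3LYP-D3(BJ)/ma-def2-SVP (with p functions on hydrogen) in a conductor-like polarizable continuum model of acetonitrile stands at 15.2 kcal/mol below the complex of the two partners; S6-C1 is 2.22 Å long (bond order 0.78), C1-Cl7 is 2.61 Å long (0.11).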